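The bonds to be made and broken are those that separate the two sides of `COC(=O)c1ccc([C:3]#[N+:8][CH-:9]/[CH:7]=[CH:4]/C)cc1>>COC(=O)c1ccc([C:3]2=[N:8][CH:9]=[CH:7][C@H:4]2C)cc1`. As drawn, from left to right, this step is a 1,5-electrocyclisation of a C-vinyl nitrile ylide. C3-C4 forms as the one new bond on the product side, and it joins the two ends of the reactant's open chain. No bond of the reactant is gone in the product. C3-N8 is drawn triple in the reactant and double in the product. C7-C4 drops to a single bond, and C9-C7 rises to a double bond.

The reactant is an open chain of five atoms, C3, N8, C9, C7 and C4 in that order. C3 carries a benzene ring, and that ring bears a methyl ester group para to C3. The formal charges are drawn as a plus on N8 and a minus on C9. C9 and C7 each carry one hydrogen, and C4 carries one hydrogen and a methyl group. The double bond C7-C4 is drawn trans, with C9 and the methyl group on opposite sides.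

The product carries no formal charges and contains a five-membered ring with one nitrogen in it. In that ring, C3 is bonded to N8 and C4 and carries the benzene ring with its ester group. C4 is bonded to C3 and C7, carries its hydrogen and methyl group, and is drawn as a stereocentre of one configuration.

Each reaction energy is taken between the reactant and the product, each at its lowest located minimum; electronic energies in the gas phase are used throughout; both levels are run on one set of geometries, from B3LYP-D3(BJ)/def2-SVP. From B3LYP-D3(BJ)/def2-SVP to ωB97M-V/def2-TZVP this step's reaction energy goes from -39.8 kcal/mol to -49.2 kcal/mol: a shift of -9.4 kcal/mol. Within the class, over 145 counted steps, the shift has its median at -8.9 kcal/mol; -9.8 kcal/mol to -7.4 kcal/mol holds eight of ten; among those counted, this step lies inside that span. As to a further step of the class, take 8.9 kcal/mol off its reaction energy at B3LYP-D3(BJ)/def2-SVP to estimate the one at ωB97M-V/def2-TZVP; 1.5 kcal/mol is the margin (how far that span reaches from its median); it is the shift's spread that the margin measures: how near either level comes to the true value is another matter. This step by the rule: -39.8 kcal/mol less 8.9 kcal/mol comes to -48.7 kcal/mol; the value computed at ωB97M-V/def2-TZVP is -49.2 kcal/mol, 0.5 kcal/mol away, inside the margin; without the median shift the two values lie 9.4 kcal/mol apart.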